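Take `CSc1ccc([N:2]=[N+:4]=[N-:6])cc1.C[C:9]#[CH:3]>>CSc1ccc(-[n:2]2[n:4][n:6][c:9](C)[cH:3]2)cc1`: the bonds that have to be made are N2-C3 and N6-C9. As drawn, none has to be broken: the chain N2, N4, N6 and the triple bond C3-C9 stay connected, and both end up inside the new ring. That ring has five atoms, N2, N4, N6, C9 and C3. C9 keeps the methyl group of `[CH:3]#[C:9]C`, and C3 keeps its hydrogen. All twelve members make this same pair of bonds with this same partner.

What differs from one member to the next? One place alone: the group on N2, the atom at the end of the chain that joins C3. The atom bonded to N2 sorts the members into three groups. In nine members it is a carbon of a benzene ring. In two it is a saturated carbon: in `CC(C)N=[N+]=[N-]`, the isopropyl member, that carbon carries two methyl groups and a hydrogen, and in `CC(C)(C)N=[N+]=[N-]`, the tert-butyl member, it carries three methyl groups. In one it is sulfur: `[N-]=[N+]=NS(=O)(=O)c1ccccc1`, the phenylsulfonyl member, has two oxygens and a phenyl ring on that sulfur.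

Where does the ring substituent stand in the nine members with a benzene ring? Five carry it para to the carbon bonded to N2: the 4-methylphenyl, 4-(methylthio)phenyl, 4-fluorophenyl, 4-chlorophenyl and 4-nitrophenyl members, the last of them drawn as `[N-:6]=[N+:4]=[N:2]c1ccc([N+](=O)[O-])cc1`. Three carry it meta: the 3-methoxyphenyl, the 3-cyanophenyl and the 3-nitrophenyl member, drawn as `[N-:6]=[N+:4]=[N:2]c1cccc([N+](=O)[O-])c1`. One carries it ortho: in `[N-:6]=[N+:4]=[N:2]c1ccccc1Cl`, the 2-chlorophenyl member, the chlorine stands on the ring carbon next to the one bonded to N2. Chlorine thus appears at two places on the ring, and the nitro group at two places as well.

How high is the climb for each member? Unless something else is named, barriers are counted from the complex of the two partners and given in electronic energy, in the gas phase, at ωB97M-V/def2-TZVP//B3LYP-D3(BJ)/def2-SVP. Two para members come side by side in the calculation: the barrier in electronic energy above the complex of the two partners at ωB97M-V/def2-TZVP//B3LYP-D3(BJ)/def2-SVP in the gas phase for the 4-(methylthio)phenyl member, 24.5 kcal/mol, and that for the 4-fluorophenyl member, 24.4 kcal/mol, are about the same. A para and a meta member make the next pair: the barrier in electronic energy above the complex of the two partners at ωB97M-V/def2-TZVP//B3LYP-D3(BJ)/def2-SVP in the gas phase for the 4-methylphenyl member, 24.5 kcal/mol, and that for the 3-methoxyphenyl member, 24.8 kcal/mol, are about the same. The tert-butyl group meets the ortho chlorine here: the barrier in electronic energy above the complex of the two partners at ωB97M-V/def2-TZVP//B3LYP-D3(BJ)/def2-SVP in the gas phase for the tert-butyl member, 24.2 kcal/mol, and that for the 2-chlorophenyl member, 24.1 kcal/mol, are about the same. The nitro group at the para place meets the isopropyl group: the barrier in electronic energy above the complex of the two partners at ωB97M-V/def2-TZVP//B3LYP-D3(BJ)/def2-SVP in the gas phase for the 4-nitrophenyl member, 24.1 kcal/mol, and that for the isopropyl member, 23.6 kcal/mol, are about the same. The two meta members with nitrogen in their substituent form a pair of their own: the barrier in electronic energy above the complex of the two partners at ωB97M-V/def2-TZVP//B3LYP-D3(BJ)/def2-SVP in the gas phase for the 3-cyanophenyl member, 24.5 kcal/mol, is lower than that for the 3-nitrophenyl member, 25.7 kcal/mol. The member still open, with chlorine at the para place, comes out with a barrier for the 4-chlorophenyl member of 24.4 kcal/mol in electronic energy above the complex of the two partners at ωB97M-V/def2-TZVP//B3LYP-D3(BJ)/def2-SVP in the gas phase. Now the member with sulfur on N2: the lowest barrier in electronic energy above the complex of the two partners at ωB97M-V/def2-TZVP//B3LYP-D3(BJ)/def2-SVP in the gas phase in the series is 22.5 kcal/mol, for the phenylsulfonyl member. Across all twelve, the calculation spans a range of 3.2 kcal/mol between the lowest and the highest value of the barrier in electronic energy above the complex of the two partners at ωB97M-V/def2-TZVP//B3LYP-D3(BJ)/def2-SVP in the gas phase in the series.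

Where on the path does the saddle point lie, and which of the two new bonds has come further there? Bond orders are Wiberg bond orders in the IAO basis, at B3LYP-D3(BJ)/def2-SVP. As for the place on the path, the transition state is early in all twelve members. For a member with a ring substituent, the calculation has it that N2-C3 stands at 21% of its change in bond order at the transition state of the 4-nitrophenyl member, and N6-C9 stands at 24% of its change in bond order. At the transition state of the 4-nitrophenyl member, N6-C9 and N2-C3 are about equally far along. Turning to a member with a saturated carbon on N2, N2-C3 stands at 23% of its change in bond order at the transition state of the tert-butyl member, and N6-C9 stands at 22% of its change in bond order. At the transition state of the tert-butyl member, N2-C3 and N6-C9 are about equally far along.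

Now the distance across one of the two gaps, taken group by group as drawn. With sulfur or a saturated carbon on N2, the optimised structures have N6-C9 measuring 2.21 Å at the transition state of the phenylsulfonyl member, N6-C9 measuring 2.21 Å at the transition state of the isopropyl member and N6-C9 measuring 2.17 Å at the transition state of the tert-butyl member. Three of the para members have N6-C9 measuring 2.16 Å at the transition state of the 4-methylphenyl member, N6-C9 measuring 2.16 Å at the transition state of the 4-(methylthio)phenyl member and N6-C9 measuring 2.15 Å at the transition state of the 4-fluorophenyl member. The two remaining para members and the ortho member have N6-C9 measuring 2.15 Å at the transition state of the 4-chlorophenyl member, N6-C9 measuring 2.12 Å at the transition state of the 4-nitrophenyl member and N6-C9 measuring 2.15 Å at the transition state of the 2-chlorophenyl member. The meta members have N6-C9 measuring 2.16 Å at the transition state of the 3-methoxyphenyl member, N6-C9 measuring 2.13 Å at the transition state of the 3-cyanophenyl member and N6-C9 measuring 2.13 Å at the transition state of the 3-nitrophenyl member.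

Does the N6-C9 distance at the transition state go along with the barrier?

Among the twelve members, in every pair that differs in both, the lower barrier in electronic energy above the complex of the two partners at ωB97M-V/def2-TZVP//B3LYP-D3(BJ)/def2-SVP in the gas phase goes with the longer N6-C9 distance at the transition state; in eight further pairs the barrier differs though that distance does not.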